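What exactly is "the barrier" of this step, when one saddle point can be quoted as several different numbers?

Let us take it patiently, and begin with the reaction as drawn: `C[C-:3]([CH:8]=[CH2:7])[N+:9]#[C:6]C1CCCC1>>C[C:3]1=[CH:8][CH2:7][C:6](C2CCCC2)=[N:9]1`. On the left, C3 carries the formal negative charge, a methyl group and a vinyl group made of C8 and C7, and it is bonded to N9. N9 carries the formal positive charge and a triple bond to C6, and C6 bears the cyclopentyl ring. C7 is the methylene end of the vinyl group. On the right, C6-C7 forms, C3-C8 rises to a double bond, C6-N9 drops to a double bond, and C8-C7 drops to a single bond. The product holds a five-membered ring of four carbons and one nitrogen.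

As drawn, from left to right, this step is a 1,5-electrocyclisation of a C-vinyl nitrile ylide.

Now the questions. How high is the saddle point between these two structures? How does that number move when we change the kind of energy, the level or the medium?

We need a home base for the answer. What follows is electronic energy at ωB97M-V/def2-TZVP on geometries from B3LYP-D3(BJ)/def2-SVP in the gas phase, with each barrier counted from the reactant at its lowest located minimum, wherever nothing else is named. From that base, the step has a barrier that comes to 9.9 kcal/mol above the reactant at its lowest located minimum, in electronic energy at ωB97M-V/def2-TZVP//B3LYP-D3(BJ)/def2-SVP in the gas phase.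

Now walk through the kinds of energy, one at a time. The next kind brings a barrier that comes to 9.0 kcal/mol above the reactant at its lowest located minimum, in electronic energy with zero-point energy at ωB97M-V/def2-TZVP//B3LYP-D3(BJ)/def2-SVP in the gas phase. Then comes a barrier that comes to 8.5 kcal/mol above the reactant at its lowest located minimum, in enthalpy at ωB97M-V/def2-TZVP//B3LYP-D3(BJ)/def2-SVP in the gas phase. Seen from the level of the geometries, going from electronic energy to enthalpy at B3LYP-D3(BJ)/def2-SVP in the gas phase lowers the barrier, counted from the reactant at its lowest located minimum, by 1.4 kcal/mol. Moving on to free energy, the step has a barrier that comes to 10.1 kcal/mol above the reactant at its lowest located minimum, in free energy (harmonic, 1 atm) at ωB97M-V/def2-TZVP//B3LYP-D3(BJ)/def2-SVP in the gas phase. With the low modes treated separately, the step has a barrier that comes to 9.8 kcal/mol above the reactant at its lowest located minimum, in free energy (low modes after Grimme, 1 atm) at ωB97M-V/def2-TZVP//B3LYP-D3(BJ)/def2-SVP in the gas phase. Seen again from the level of the geometries, going from electronic energy to free energy (low modes after Grimme, 1 atm) at B3LYP-D3(BJ)/def2-SVP in the gas phase moves the barrier, counted from the reactant at its lowest located minimum, by 0.1 kcal/mol: the two values count as about the same.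

One more choice remains. The standard state of a free energy for a dissolved species is the reference concentration at which that species is taken to be present. With that choice, the harmonic treatment has a barrier that comes to 10.1 kcal/mol above the reactant at its lowest located minimum, in free energy (harmonic, 1 M) at ωB97M-V/def2-TZVP//B3LYP-D3(BJ)/def2-SVP in the gas phase. The low-mode treatment has a barrier that comes to 9.8 kcal/mol above the reactant at its lowest located minimum, in free energy (low modes after Grimme, 1 M) at ωB97M-V/def2-TZVP//B3LYP-D3(BJ)/def2-SVP in the gas phase.

Now hold the geometries fixed and change the level. On the geometries optimised at B3LYP-D3(BJ)/def2-SVP, the saddle point's and those of the minima on both sides, the barrier in electronic energy above the reactant at its lowest located minimum in the gas phase comes to 13.1 kcal/mol at B3LYP-D3(BJ)/def2-SVP, 12.6 kcal/mol at B3LYP/6-31G(d), 11.1 kcal/mol at PBE0-D3(BJ)/def2-TZVP, 11.6 kcal/mol at ωB97X-D/def2-TZVP and 9.9 kcal/mol at ωB97M-V/def2-TZVP. Taken one at a time, in electronic energy in the gas phase, the change from B3LYP-D3(BJ)/def2-SVP to PBE0-D3(BJ)/def2-TZVP//B3LYP-D3(BJ)/def2-SVP lowers the barrier, counted from the reactant at its lowest located minimum, by 2.0 kcal/mol. Next, in electronic energy in the gas phase, the change from B3LYP-D3(BJ)/def2-SVP to ωB97X-D/def2-TZVP//B3LYP-D3(BJ)/def2-SVP lowers the barrier, counted from the reactant at its lowest located minimum, by 1.5 kcal/mol. Then, in electronic energy in the gas phase, the change from B3LYP-D3(BJ)/def2-SVP to B3LYP/6-31G(d)//B3LYP-D3(BJ)/def2-SVP moves the barrier, counted from the reactant at its lowest located minimum, by 0.5 kcal/mol: the two values count as about the same.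

The surrounding medium comes last, with two continuum models for each of two solvents. For the first solvent, going from the gas phase to a conductor-like polarizable continuum model of acetonitrile at B3LYP-D3(BJ)/def2-SVP, in electronic energy, moves the barrier, counted from the reactant at its lowest located minimum, by 0.6 kcal/mol: the two values count as about the same, and going from the gas phase to the SMD (solvation model based on density) continuum model of acetonitrile at B3LYP-D3(BJ)/def2-SVP, in electronic energy, moves the barrier, counted from the reactant at its lowest located minimum, by 0.6 kcal/mol: the two values count as about the same. For the second, going from the gas phase to a conductor-like polarizable continuum model of toluene at B3LYP-D3(BJ)/def2-SVP, in electronic energy, moves the barrier, counted from the reactant at its lowest located minimum, by 0.3 kcal/mol: the two values count as about the same, and going from the gas phase to the SMD (solvation model based on density) continuum model of toluene at B3LYP-D3(BJ)/def2-SVP, in electronic energy, moves the barrier, counted from the reactant at its lowest located minimum, by 0.2 kcal/mol: the two values count as about the same.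

Where does the step lead? The step has a -42.3 kcal/mol reaction energy between the minima at the two ends of the path, in electronic energy at B3LYP-D3(BJ)/def2-SVP in the gas phase. The step also has a -51.6 kcal/mol reaction energy between the minima at the two ends of the path, in electronic energy at ωB97M-V/def2-TZVP//B3LYP-D3(BJ)/def2-SVP in the gas phase.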